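In `Br[C:3]#[N+:4][O-:7].O=C1C=CC(=O)[CH:6]=[C:5]1Br>>O=C1C=CC(=O)[C@H:6]2[C:3](Br)=[N:4][O:7][C@@:5]12Br`, bromine stands on C3 of the nitrile oxide and on C5 of the bromoquinone, and a carbonyl carbon adjoins each of C5 and C6. The step drawn here, read from left to right, is a 1,3-dipolar cycloaddition of a nitrile oxide to an alkene. The reacting atoms of the nitrile oxide form the chain C3, N4, O7: C3 is triply bonded to N4, N4 carries the positive formal charge, and O7, bonded to N4, carries the negative one. The bromoquinone is a six-membered ring with two carbonyl groups and two carbon-carbon double bonds; one of these is C6-C5, with hydrogen on C6. Two bonds form: C3-C6 joins the carbon end of the chain to the hydrogen-bearing alkene carbon, and O7-C5 joins its oxygen end to the bromine-bearing one. C3-N4 drops to a double bond, and C6-C5 drops to a single bond. The product holds a new five-membered ring of C3, N4, O7, C5 and C6, fused to the six-membered ring along C6-C5. In it, C5 bears bromine, O7, C6 and a carbonyl carbon; C6 bears hydrogen, C3, C5 and the other carbonyl carbon; N4 and O7 carry no formal charge. Barriers are heights above the separated molecules; all barriers rest on electronic energies from B3LYP-D3(BJ)/def2-SVP; the structures are the gas-phase ones throughout, and a solvent model is laid on them in single-point calculations. For this step a barrier of 2.8 kcal/mol in the gas phase stands beside one of 3.4 kcal/mol in a conductor-like polarizable continuum model of toluene: the change of medium shifts the barrier by +0.6 kcal/mol. Looking at all 1,540 counted steps of this class, the barrier shifts by a median of +0.9 kcal/mol, in eight of ten steps by +0.5 kcal/mol to +1.5 kcal/mol; this step belongs to those counted and lies within that span. As for a further step of this class, to get the barrier in the conductor-like model of toluene, add 0.9 kcal/mol to the one in the gas phase, plus or minus 0.6 kcal/mol, the span's greatest distance from the median; the margin speaks of the shift alone and leaves open whether the continuum model is right; with 0.6 kcal/mol of margin on 0.9 kcal/mol, eight cases of ten share the sign of the shift, while its size runs from +0.5 kcal/mol to +1.5 kcal/mol. With this step's own numbers the rule reads 2.8 kcal/mol plus 0.9 kcal/mol, or 3.7 kcal/mol; in the conductor-like model of toluene the calculation finds 3.4 kcal/mol, a distance of 0.3 kcal/mol, inside the margin; had nothing been added, 0.6 kcal/mol would lie between the two.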